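I start with what is drawn. The ether is `CC(C)(C)[C@H:9]([O:6][CH:7]=[CH2:8])[CH:2]=[CH2:5]`. C9 carries a tert-butyl group, a hydrogen, the oxygen O6 and the vinyl carbon C2. O6 is bonded on its other side to C7, and C7 is double-bonded to the methylene end C8. C2 is double-bonded to the methylene end C5. No other group sits on the reacting atoms.

I write the change down: `CC(C)(C)[C@H:9]([O:6][CH:7]=[CH2:8])[CH:2]=[CH2:5]>>CC(C)(C)/[CH:9]=[CH:2]\[CH2:5][CH2:8][CH:7]=[O:6]`. C8-C5 forms. O6-C9 breaks. The reacting atoms C9, O6, C7, C8, C5 and C2 form a ring of six atoms at the transition state. The bonds are the same on all four paths, and I tell the paths apart by name: boat Z-alkene, chair E-alkene, chair Z-alkene, boat E-alkene. The Z paths end at `CC(C)(C)/C=C\CCC=O`, the E paths at `CC(C)(C)/C=C/CCC=O`.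

What would one say from the structures alone? The forecaster reasoned that the chair is the intrinsically better ring shape for an open-chain ether, so both chairs should lie below both boats. Within the chair it expected the tert-butyl group to want the pseudo-equatorial place, and it reasoned that this place delivers the E-alkene. The chair with the pseudo-axial group, giving the Z-alkene, should then come second, since the forecaster judged the boat penalty to outweigh the axial one. In the boat the forecaster mistakenly thought the correspondence inverts (in fact the pseudo-equatorial place delivers the E-alkene there too), so by its reasoning the boat Z-alkene path should be third and the boat E-alkene path should have the highest barrier.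

I need energies now, and I fix the convention: the level is ωB97M-V/def2-TZVP//B3LYP-D3(BJ)/def2-SVP in the gas phase and the energies are given in electronic energy, unless something else is named; a barrier is counted from the reactant at its lowest located minimum. On the ranking, the blind forecast that the barriers would rise in the order the chair E-alkene path, the chair Z-alkene path, the boat Z-alkene path and the boat E-alkene path does not hold: in rising order of the barrier in electronic energy above the reactant at its lowest located minimum at ωB97M-V/def2-TZVP//B3LYP-D3(BJ)/def2-SVP in the gas phase: the chair E-alkene path, 31.3 kcal/mol; the boat E-alkene path, 36.0 kcal/mol; the chair Z-alkene path, 37.4 kcal/mol; the boat Z-alkene path, 41.1 kcal/mol.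

I commit to the verdict between the two E paths. In the calculation, the chair E-alkene path is favoured over the boat E-alkene path, of the paths computed. As for the gap, the barrier in electronic energy above the reactant at its lowest located minimum at ωB97M-V/def2-TZVP//B3LYP-D3(BJ)/def2-SVP in the gas phase of the chair E-alkene path lies 4.7 kcal/mol below that of the boat E-alkene path. Across the whole set I find a range of 9.8 kcal/mol between the lowest and the highest value of the barrier in electronic energy above the reactant at its lowest located minimum at ωB97M-V/def2-TZVP//B3LYP-D3(BJ)/def2-SVP in the gas phase in the series.

Next I ask how far each bond has come at the saddle points. A word on the measure: the bond orders are of Wiberg's kind, in the IAO basis, at B3LYP-D3(BJ)/def2-SVP. I take the boat Z-alkene path: O6-C9 has covered 63% of the way to its product bond order at the transition state of the boat Z-alkene path, and C8-C5 has covered 28% of the way to its product bond order. For the chair E-alkene path, O6-C9 has covered 56% of the way to its product bond order at the transition state of the chair E-alkene path, and C8-C5 has covered 29% of the way to its product bond order. For the chair Z-alkene path, O6-C9 has covered 57% of the way to its product bond order at the transition state of the chair Z-alkene path, and C8-C5 has covered 31% of the way to its product bond order. For the boat E-alkene path, O6-C9 has covered 62% of the way to its product bond order at the transition state of the boat E-alkene path, and C8-C5 has covered 27% of the way to its product bond order. On position along the path, the transition state is central in all four paths. I set the four side by side, in rising order of the synchronicity at the transition state: the boat E-alkene path, 0.61, and the boat Z-alkene path, 0.61, about the same; the chair E-alkene path, 0.68, and the chair Z-alkene path, 0.70, about the same.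

Does the share of the O6-C9 change go along with the barrier here?

Among the four paths, in every pair that differs in both, the lower barrier in electronic energy above the reactant at its lowest located minimum at ωB97M-V/def2-TZVP//B3LYP-D3(BJ)/def2-SVP in the gas phase goes with the smaller share of its change in bond order that O6-C9 has made at the transition state; in three further pairs the barrier differs though that share does not.

Now the reaction energies.

Among the four paths, in every pair that differs in both, the lower barrier in electronic energy above the reactant at its lowest located minimum at ωB97M-V/def2-TZVP//B3LYP-D3(BJ)/def2-SVP in the gas phase goes with the lower reaction energy between the separate, relaxed molecules of the two sides; in two further pairs the barrier differs though the reaction energy does not.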